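`C[n:1]1[n:7][n:9][c:3](-c2ccc(-c3cccnc3)o2)[n:8]1`

Notes to self on this tetrazole. A methyl group sits on N1, and C3 carries a furan ring, attached through a furan carbon next to the furan oxygen. The other carbon next to that oxygen carries a pyridine ring, joined through the position beta to the pyridine nitrogen. N7, N8 and N9 carry no substituent. With labels, the step is drawn as `C[n:1]1[n:7][n:9][c:3](-c2ccc(-c3cccnc3)o2)[n:8]1>>C[N-:1][N+:8]#[C:3]c1ccc(-c2cccnc2)o1.[N:7]#[N:9]`. The step drawn here, read from left to right, is a loss of dinitrogen from a 2-substituted tetrazole to a nitrile imine.

The left side is one molecule, with a five-membered ring of four nitrogens and one carbon, running N1, N7, N9, C3, N8 and back to N1. It has no formal charges as drawn. The right side is two molecules. One is dinitrogen, made up of N7 and N9, with N7-N9 drawn as a triple bond. The other is the nitrile imine, an open chain of N1, N8 and C3 with the methyl group at the N1 end and the furan ring at the C3 end. In that chain C3-N8 is drawn as a triple bond, N8 has a formal positive charge and N1 a formal negative charge, which leaves the molecule neutral overall. Two bonds break: C3-N9 and N1-N7. N7 was the ring neighbour of N1, and N9 was the ring neighbour of C3. The product side has no bond between atoms that were unbonded on the left: each bond in the two products joins atoms that are bonded in the tetrazole.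

The geometries come from B3LYP-D3(BJ)/def2-SVP and stay the same at both levels; by reaction energy is meant the difference between the separate, relaxed molecules of the two sides; electronic energies in the gas phase are used throughout. The reaction energy of this step is 22.2 kcal/mol at M06-2X/def2-TZVP, 25.2 kcal/mol at ωB97M-V/def2-TZVP; the shift is +3.0 kcal/mol. For this class (274 counted steps), the shift has its median at +3.6 kcal/mol; +3.0 kcal/mol to +5.4 kcal/mol holds eight of ten; this step is among those counted and lies at the lower end of that span. With a further step of this class in hand, the reaction energy at ωB97M-V/def2-TZVP is estimated as the one at M06-2X/def2-TZVP plus 3.6 kcal/mol, allowing 1.8 kcal/mol (how far the span above reaches from its median); that margin is on the change of level alone. On this step: 22.2 kcal/mol plus 3.6 kcal/mol gives 25.8 kcal/mol; the value computed at ωB97M-V/def2-TZVP is 25.2 kcal/mol, 0.6 kcal/mol away, inside the margin.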